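Which bonds have to be made and broken in `C[S@:9](=[O:8])[CH2:6][CH2:2]C1CC1>>C[S:9][OH:8].C1CC1[CH:2]=[CH2:6]`?

As drawn, from left to right, this step is a sulfoxide syn elimination.

H2-O8 is the new bond on the product side; H2-C2 and C6-S9 are gone. H2 passes from C2 to O8. C2-C6, single in the reactant, rises to a double bond, and S9-O8, drawn double in the reactant, drops to a single bond.

What are the molecules on the two sides? The reactant is a sulfoxide: S9 carries a methyl group, O8 and the two-carbon chain that begins at C6. The product side holds two separate molecules. One is methanesulfenic acid, in which S9 bears the methyl group and O8, and O8 bears the former H2. The other is vinylcyclopropane, whose vinyl group is C2 and C6.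

What sits at the reacting atoms? C6 is a methylene carbon between S9 and C2. C2 bears the cyclopropyl ring, H2 and one further hydrogen. S9 is a stereocentre as drawn in the reactant.

All energies are electronic energies in the gas phase; the geometries come from B3LYP-D3(BJ)/def2-SVP and stay the same at both levels; by reaction energy is meant the difference between the separate, relaxed molecules of the two sides.

For this step the calculation gives a reaction energy of 10.2 kcal/mol at B3LYP-D3(BJ)/def2-SVP and of 18.1 kcal/mol at ωB97M-V/def2-TZVP, a shift of +7.9 kcal/mol.

Over 87 counted steps of this class, the shift has its median at +6.2 kcal/mol; +4.6 kcal/mol to +7.3 kcal/mol holds eight of ten; among those counted, this step lies over that span.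

As to a further step of the class, add 6.2 kcal/mol to the value at B3LYP-D3(BJ)/def2-SVP, and the result estimates its reaction energy at ωB97M-V/def2-TZVP; the margin is 1.6 kcal/mol (how far the span above reaches from its median); the margin tells how well the one level can stand in for the other in this class, not how accurate either is.

Worked on this step, 10.2 kcal/mol plus 6.2 kcal/mol makes 16.4 kcal/mol, against 18.1 kcal/mol at ωB97M-V/def2-TZVP, a gap of 1.7 kcal/mol, outside the margin.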